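In `c1cc2c(cc1)occ2/[CH:6]=[N:2]/c1ccc(F)cc1.[CH:9](/[N:5]1CCC[C@H]1[C:1]([OH:8])=O)=[CH:4]\C>>c1cc2c([C@@H:6]([NH:2]c3ccc(F)cc3)[C@H:4](/[CH:9]=[N+:5]3\[C@H]([C:1](=O)[O-:8])CCC3)C)coc2cc1` the substrate has a benzofuran ring on the imine carbon C6 and a fluorophenyl ring on the imine nitrogen N2. In the propanal proline enamine the methyl group sits on C4, C4 is double-bonded to C9, and C9 is joined to N5 of a pyrrolidine ring. The ring carbon next to N5 carries the carboxylic acid group, whose O8 holds H8. C6-C4 and N2-H8 form in the same step, and H8-O8 breaks. C9-C4 falls to a single bond, N2-C6 drops to a single bond, and N5-C9 becomes a double bond. The product bears a formal positive charge on N5 and a formal negative charge on O8. The drawing shows an addition of a proline enamine to an imine.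

The forecaster reasoned that N5 would push electron density through C9 to C4. The forecaster expected lost conjugation at the imine to raise the intrinsic barrier somewhat. It reasoned that attractive contacts between the two polarizable partners would greatly reduce the barrier above the isolated molecules. For the energy of the whole step, trading two pi bonds for a carbon-carbon sigma bond and one carbon-nitrogen pi bond should be strongly favourable. The forecaster assumed that separating charge in the gas phase would be costly, and it reasoned that a weak contact between the new amine hydrogen and the carboxylate would ease that penalty. Lost enamine and imine conjugation should also take something away. The forecaster concluded that the step should run downhill.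

Counting starts at the separated molecules, with gas-phase electronic energy, unless noted. The origin of structures and energies is OrbMol v2, which is a neural network potential. The saddle point of this step lies at an 8.8 kcal/mol barrier, in electronic energy, above the isolated molecules. The blind guess of 5.0 kcal/mol for the barrier in electronic energy above the isolated molecules ended up 3.8 kcal/mol too low. The barrier belongs to one starting conformer.

The treatment of low modes after Grimme places each vibration's entropy between that of a harmonic oscillator and that of a free rotor, closer to the rotor the softer the vibration, and it leaves zero-point energy and enthalpy harmonic. Free energy (1 atm, 298 K, Grimme's treatment of low modes) in place of electronic energy lifts the barrier measured from the separate molecules by 17.5 kcal/mol. The saddle point then carries a 26.3 kcal/mol barrier, in free energy, above the separate molecules.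

Two partners offer two zeros for a count: apart, or bound to each other. The electronic barrier is 11.2 kcal/mol higher from the complex of both partners than from the separate molecules. For the bound partners this step has a 20.0 kcal/mol barrier, in electronic energy, above the complex of both partners. Free energy gives a 22.1 kcal/mol barrier, in free energy, above the complex of the two partners.

This step has a -11.2 kcal/mol reaction energy, in electronic energy, between the separate, relaxed molecules of both sides. The blind guess of -10.0 kcal/mol for the reaction energy in electronic energy between the separate, relaxed molecules of the two sides turned out 1.2 kcal/mol too high. The same step has a 0.1 kcal/mol reaction energy, in electronic energy, between the path's two minima (the zero here is the complex, not the isolated molecules). The potential stands in for ωB97M-V/def2-TZVPD. To match DFT on like steps, the energy of the saddle point was lowered by three tenths of a kcal/mol. Zero-point energy is not part of the electronic energies, and a hydrogen moves in this step.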